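`CC(C)/[CH:4]=[S+:3]/[O-:7].C1CC1[CH:8]=[CH2:2]>>CC(C)[C@@H:4]1[S:3][O:7][C@H:8](C2CC2)[CH2:2]1`

`CC(C)/[CH:4]=[S+:3]/[O-:7].Brc1ccc([CH:8]=[CH2:2])cc1>>CC(C)[C@H:4]1[S:3][O:7][C@@H:8](c2ccc(Br)cc2)[CH2:2]1`

Read from left to right, both reactions drawn here are of one class: each is a 1,3-dipolar cycloaddition of a sulfine (a thiocarbonyl oxide) to an alkene.

The single change between the two structures is the group on C8, an atom that gains a bond in the reaction: the cyclopropyl member carries a three-membered carbon ring there, joined through one ring carbon, and the 4-bromophenyl member carries a benzene ring with bromine at the position opposite its link to C8. The sulfine is the same molecule in both reactions. Its reacting atoms run C4, S3, O7, with C4 doubly bonded to the positively charged S3 and the negative charge on O7; C4 also bears one hydrogen and an isopropyl group. Each alkene is a terminal one, with C8 doubly bonded to the methylene carbon C2. The bond changes as drawn are the same in both members. C4-C2 forms between the carbon end of the sulfine and the methylene end of the alkene, and O7-C8 forms between the oxygen end and the substituted alkene carbon. C4-S3 and C2-C8 each drop to a single bond, and no bond is drawn as breaking. Each product is a saturated five-membered ring with the sequence S3, O7, C8, C2, C4, in which S3 and O7 carry no formal charge. The isopropyl group stands on C4, the member's own group stands on C8, and C2 is the ring's methylene carbon; both C4 and C8 are drawn with a defined configuration.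

The barriers are told at B3LYP-D3(BJ)/def2-SVP, in the gas phase, all of them; the two barriers have one kind of zero: the separated molecules; gaps of 1.0 kcal/mol or less are left uncalled; the geometries come from B3LYP-D3(BJ)/def2-SVP for both kinds of energy, the harmonic frequencies from the same level; the zero-point-corrected energy is the electronic energy plus the zero-point energy of the harmonic vibrations.

In electronic energy the barrier is 8.1 kcal/mol for the cyclopropyl member and 3.9 kcal/mol for the 4-bromophenyl member: the 4-bromophenyl member has the lower one, by 4.2 kcal/mol.

In the zero-point-corrected energy, the cyclopropyl member has a barrier of 9.8 kcal/mol and the 4-bromophenyl member one of 5.4 kcal/mol: the 4-bromophenyl member has the lower one, by 4.4 kcal/mol.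

The change from electronic energy to the zero-point-corrected energy moves the cyclopropyl member's barrier by +1.7 kcal/mol and the 4-bromophenyl member's by +1.5 kcal/mol; with its sign, as the 4-bromophenyl member's barrier less the cyclopropyl member's, the gap reads -4.2 kcal/mol and then -4.4 kcal/mol: a move of 0.2 kcal/mol.

Among 436 counted pairs that 356 reactions of the class form, the sizes of the moves have these medians: 1.5 kcal/mol for a barrier, 0.1 kcal/mol for a gap; for eight of ten gaps the move is 0.3 kcal/mol or less; the order that is called in electronic energy, in 297 pairs, stands in the zero-point-corrected energy in 288, is turned round in none and is too close to call in 9; this pair is one of those counted.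

As for a further pair of this class, the gap in the zero-point-corrected energy is estimated as the gap in electronic energy, plus or minus 0.3 kcal/mol in eight cases of ten; against a gap's 0.1 kcal/mol, a barrier's own median move is 1.5 kcal/mol: twice as much or more; these numbers are on the change of the kind of energy alone, not on how true the harmonic treatment is.

Worked on this pair: a move of 0.2 kcal/mol, within the 0.3 kcal/mol that eight of ten keep; the order of the two holds, with the 4-bromophenyl member the lower in electronic energy as in the zero-point-corrected energy.

How often such an estimate holds was counted on some computed cases of the class; for further cases it may hold less often.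

Each member's transition state is the endo one; the exo paths are not compared here. The def2-SVP basis is too small for the bonds of oxidised sulfur. On the same geometries the more reliable ωB97M-V/def2-TZVP gives electronic barriers of 20.1 kcal/mol for the cyclopropyl member and 15.5 kcal/mol for the 4-bromophenyl member.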